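Trust nothing yet but the drawing: `CC(=O)/[CH:5]=[S+:8]/[O-:9].C[C:4](C)=[CH:6]CC#N>>CC(=O)[C@H:5]1[S:8][O:9][C@H:6](CC#N)[C:4]1(C)C`. On the left, C5 carries an acetyl group and one hydrogen and stands double-bonded to S8; S8 bears the positive charge, and the O9 next to it bears the negative one. In the other partner, C4 carries two methyl groups, C6 carries one hydrogen and a cyanomethyl group, and C4 and C6 are joined by a double bond. As drawn, from left to right, this step is a 1,3-dipolar cycloaddition of a sulfine (a thiocarbonyl oxide) to an alkene. This sulfine has two forms, and this step starts from the one with the larger group on carbon across from the oxygen; its barrier and reaction energy count from that form alone.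

The product as drawn holds a five-membered ring of C5, S8, O9, C6 and C4. Two bonds form, C5-C4 and O9-C6. C5-S8 drops to a single bond, and C4-C6 drops to a single bond. The acetyl group stays on C5, the cyanomethyl group stays on C6, and the two methyl groups stay on C4. In the product S8 and O9 carry no formal charge.

Numbers need terms before they mean anything. Unless the sentence names something else, read every energy as electronic energy at B3LYP-D3(BJ)/def2-SVP in the gas phase and every barrier as measured from the complex of the two partners. The bond orders are of Wiberg's kind, in the IAO basis.

Take C5 and C4, then O9 and C6: how far apart do they stand at a point near the reactant end of the stretch? The point at 3% of the stretch of the path in which the bonds change has an electronic energy at B3LYP-D3(BJ)/def2-SVP in the gas phase of 7.3 kcal/mol above the complex of the two partners, with 2.73 Å for C5-C4 (bond order 0.06), 2.50 Å for O9-C6 (0.07). With C5-C4 and O9-C6 in view, where does the transition state lie? The transition state comes at 46% of the stretch of the path in which the bonds change. How high is the transition state at which C5-C4 and O9-C6 are forming? The calculation finds for it a 17.0 kcal/mol barrier in electronic energy above the complex of the two partners at B3LYP-D3(BJ)/def2-SVP in the gas phase. Beside it stands a 26.7 kcal/mol barrier in electronic energy above the complex of the two partners at ωB97M-V/def2-TZVP//B3LYP-D3(BJ)/def2-SVP in the gas phase. How far have the two forming bonds, C5-C4 and O9-C6, come at that transition state? The two forming bonds have made 37% of their change in bond order at the transition state, on average: by that measure (under 40% early, over 60% late) it is early; where it lies on the way, in per cent of the stretch, is another measure. Does O9-C6 stand in front of C5-C4 there? At the transition state, O9-C6 and C5-C4 are about equally far along. And along the whole path, do O9-C6 and C5-C4 move one after the other? Along the path O9-C6 and C5-C4 change together. Check each bond on its own: at what point does C5-C4 reach the middle of its change? C5-C4 reaches half of its change at 55% of the stretch of the path in which the bonds change. And O9-C6? O9-C6 reaches half of its change at 55% of that stretch. The path has a single stage.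

Back to C5 and C4, and to O9 and C6: how close do they stand at a point on the far side of the transition state? The point at 74% of the stretch of the path in which the bonds change has an electronic energy at B3LYP-D3(BJ)/def2-SVP in the gas phase of 4.0 kcal/mol above the complex of the two partners, with 1.98 Å for C5-C4 (bond order 0.71), 1.77 Å for O9-C6 (0.74). From the point at 74% of that stretch the energy has 35.7 kcal/mol yet to fall to the minimum at the product end of the path. For the whole step the calculation gives a reaction energy of -31.7 kcal/mol in electronic energy between the minima at the two ends of the path at B3LYP-D3(BJ)/def2-SVP in the gas phase. A basis as small as def2-SVP describes oxidised sulfur poorly. On the same geometries the more reliable ωB97M-V/def2-TZVP gives this step a reaction energy of -27.4 kcal/mol.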